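Which bonds have to be made and broken in `Cl[C:7]#[N+:5][O-:1].FC(F)(F)[N:9]=[CH2:2]>>FC(F)(F)[N:9]1[C:7](Cl)=[N:5][O:1][CH2:2]1`, and how high is the barrier?

Two bonds have to be made, C7-N9 and O1-C2, and none has to be broken outright: each atom keeps its old neighbours. As drawn, from left to right, this step is a 1,3-dipolar cycloaddition of a nitrile oxide to an imine.

Take the two molecules in turn. The nitrile oxide `[O-:1][N+:5]#[C:7]Cl` is an unbranched chain of four heavy atoms: a chlorine atom on C7, C7 joined to N5 by a triple bond, and N5 joined to O1 by a single bond. As drawn, N5 bears a formal positive charge and O1 a formal negative charge. C7 bears no hydrogen, and its one substituent is the chlorine atom.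

The imine `[CH2:2]=[N:9]C(F)(F)F` has a double bond between N9 and C2. C2 is a methylene end with two hydrogens, and N9 carries a trifluoromethyl group, bonded to N9 through its carbon atom. Neither that group nor the chlorine atom takes part in the bond changes as drawn.

Now pair the ends. C7 of the nitrile oxide meets N9 of the imine, and O1 meets C2. In the same step, C7-N5 drops to a double bond and N9-C2 drops to a single bond. At the saddle point the reacting atoms form a ring of five atoms.

The product `FC(F)(F)[N:9]1[CH2:2][O:1][N:5]=[C:7]1Cl` is new in its ring of five atoms, closed through C7-N9 and O1-C2, and it carries no formal charges. C7 still bears the chlorine atom, N9 the trifluoromethyl group, and C2 its two hydrogens.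

Both barriers are electronic energies in the gas phase, counted from the separated molecules, on geometries from B3LYP-D3(BJ)/def2-SVP. Between B3LYP-D3(BJ)/def2-SVP and B3LYP-D3(BJ)/def2-TZVP this step's barrier moves by +2.6 kcal/mol: from 3.6 kcal/mol to 6.2 kcal/mol. The class's own record, 50 steps computed alike: a median move of +3.1 kcal/mol, eight of ten from +2.0 kcal/mol to +4.2 kcal/mol: this step lies inside that span. What to allow for on a next step of this class computed alike: 1.1 kcal/mol around the barrier at B3LYP-D3(BJ)/def2-SVP with the class's median added, as in eight of ten or more of these steps. For this step too the sum came within the allowance: 6.7 kcal/mol, 0.5 kcal/mol from its barrier at B3LYP-D3(BJ)/def2-TZVP; taken as it is, the barrier at B3LYP-D3(BJ)/def2-SVP misses that at B3LYP-D3(BJ)/def2-TZVP by 2.6 kcal/mol; this step is one of the 50 steps counted.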